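Let us stand at the board and take this slowly. The molecule in front of us is `C[C@@H:9]([CH:5]=O)[CH2:3][NH2:2]`. C9 carries a methyl group and a hydrogen, and it also carries the aldehyde group, whose carbon is C5. The fourth neighbour of C9 is the methylene carbon C3, and C3 carries the amino group through N2. Follow the chain and we see that N2 reaches C5 through two atoms, C3 and C9.

The whole step, as drawn, is `C[C@@H:9]([CH:5]=O)[CH2:3][NH2:2]>>C[CH:9]=[CH2:3].O=[CH:5][NH2:2]`. We compare the two sides. On the right, N2 sits on C5 in `[NH2:2][CH:5]=O`, and C3 and C9 share the double bond of `[CH2:3]=[CH:9]C`. The methyl group stays on C9, the oxygen and the hydrogen stay on C5, and both hydrogens stay on N2. In terms of bonds, N2-C5 forms, C9-C5 breaks, C3-N2 breaks, and C9-C3 rises to a double bond. At the transition state the reacting atoms N2, C3, C9 and C5 form a ring of four atoms.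

What would one expect from the structures alone? The forecaster reasoned that an exchange of sigma bonds in a neutral molecule would be costly. It expected the lone pair of N2 to assist the attack on C5 a little, and it expected little else to lower the price. The forecaster argued that N2 and C5 would offer the one attractive contact at the start. It reasoned that the lone pair of N2 should begin bonding to C5 and pull the chain into the ring. It expected C3-N2 and C9-C5 to stretch only once N2-C5 was substantially formed. The forecaster concluded that N2-C5 would change before C3-N2. It pictured a late transition state that would look like a ring already coming apart. It judged the attack and the fragmentation to be distinct motions, and it expected a path in two stages.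

Now we walk the path from the reactant end, and two conventions come in here. Barriers are counted from the minimum at the reactant end of the path; unless something else is named they are given in electronic energy, in the gas phase, at B3LYP-D3(BJ)/def2-SVP. Bond orders are Wiberg bond orders in the IAO basis.

We have three things to watch as we go: the contact N2-C5 and the bonds C9-C5 and C3-N2. Let us make a stop on the climb and read those three off the molecule. At 26% of the stretch of the path in which the bonds change the electronic energy at B3LYP-D3(BJ)/def2-SVP in the gas phase is 27.2 kcal/mol above the minimum at the reactant end of the path, with N2-C5 at 1.78 Å (bond order 0.46), C9-C5 at 1.62 Å (0.87), C3-N2 at 1.51 Å (0.96).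

Next we go to the top of the climb. Where does the transition state lie? The transition state lies at 57% of the stretch of the path in which the bonds change. As for that position, the blind forecast that the transition state would be late does not hold: judged by how far the bond changes have come, the transition state is central.

How high is this saddle? For its height the calculation gives a 58.5 kcal/mol barrier in electronic energy above the minimum at the reactant end of the path at B3LYP-D3(BJ)/def2-SVP in the gas phase. Beside that stands a 62.5 kcal/mol barrier in electronic energy above the minimum at the reactant end of the path at ωB97M-V/def2-TZVP//B3LYP-D3(BJ)/def2-SVP in the gas phase. The blind forecast of 58.0 kcal/mol for the barrier in electronic energy above the minimum at the reactant end of the path at B3LYP-D3(BJ)/def2-SVP in the gas phase lies 0.5 kcal/mol under the calculated value and counts as a hit.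

Do the bonds change together or one after the other? Each of the three has its own place on the path. N2-C5 is half changed at 38% of the stretch of the path in which the bonds change, C9-C5 is half changed at 57% of that stretch, and C3-N2 is half changed at 55% of that stretch. Along the path C9-C5 lags behind N2-C5. On the sequence, the blind forecast that N2-C5 would change before C3-N2 along the path has the numbers leaning in its favour: they put N2-C5 ahead, though not by enough on every measure for a firm call.

Past the saddle, the same three distances are the thing to look at once more. At 74% of the stretch of the path in which the bonds change the electronic energy at B3LYP-D3(BJ)/def2-SVP in the gas phase is 45.7 kcal/mol above the minimum at the reactant end of the path, with N2-C5 at 1.47 Å (bond order 0.95), C9-C5 at 2.17 Å (0.17), C3-N2 at 2.19 Å (0.12). At 74% of that stretch the path is not yet at its end: the energy there lies 45.2 kcal/mol above the minimum at the product end of the path. The calculation returns a reaction energy of 0.5 kcal/mol in electronic energy between the minima at the two ends of the path at B3LYP-D3(BJ)/def2-SVP in the gas phase. How many stages does the path run in? The blind forecast that the path would run in two stages does not hold: the path runs in one stage.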